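Three bonds have to change in `C[S@@:5](=[N:3]S(=O)(=O)c1ccoc1)[C:1](C)(C)[CH3:6]>>C[S:5][NH:3]S(=O)(=O)c1ccoc1.C[C:1](C)=[CH2:6]`: H6-N3 forms, while H6-C6 and C1-S5 break. The reactant is a single neutral molecule, a sulfilimine in which S5, drawn as a stereocentre, carries a methyl group and a tert-butyl group and stands in a double bond to N3. C1 is the quaternary carbon of the tert-butyl group and is attached directly to S5. It bears two methyl groups and a third methyl carbon, C6, and H6 is one of the three hydrogens on C6. N3 carries no hydrogen in the reactant. Its other neighbour is the sulfur of a sulfonyl group, and that sulfur bears two oxygens and a furan ring, attached at a ring carbon that is not adjacent to the ring oxygen. In the reactant, the atoms H6, C6, C1, S5 and N3 form one unbroken chain. The reaction splits this molecule into two. In the sulfenamide, a single bond joins S5 to N3, and N3 now bears the former H6. In the alkene, isobutene, C6-C1 rises to a double bond. Of this reaction's class 40 reactions are computed by us and summarised on a card (the numbers of one class's reactions, counted together); each is, as drawn, a syn elimination of a sulfilimine over five centres, the nitrogen taking the beta hydrogen, giving an alkene and a sulfenamide; without exception they start from an N-acylsulfilimine with an ethyl group or a tert-butyl group on sulfur, or an N-sulfonylsulfilimine with an ethyl group or a tert-butyl group on sulfur. Measured from the minimum at the reactant end of the path, every barrier here is an electronic energy at ωB97M-V/def2-TZVP//B3LYP-D3(BJ)/def2-SVP in the gas phase. With 33.9 kcal/mol as their median, eight of ten of the card's barriers fall between 30.0 kcal/mol and 35.7 kcal/mol. For a member left out, the estimate by the others' median lies 1.7 kcal/mol from its calculated barrier on the mean; it comes within two kcal/mol for 70% of the members. The other members' median gives this reaction 34.0 kcal/mol. The calculation on this reaction itself puts the barrier at 30.5 kcal/mol. This reaction's barrier falls inside the span of eight of ten of the card's barriers. By 3.5 kcal/mol the estimate is too high: a miss larger than the card's mean error, 1.7 kcal/mol. At the saddle point, the card has H6-N3 between 1.40 Å and 1.47 Å in eight of ten reactions and estimates 1.43 Å; calculated: 1.46 Å; the card has H6-C6 between 1.25 Å and 1.30 Å in eight of ten reactions and estimates 1.28 Å; calculated: 1.27 Å; the card has C1-S5 between 2.39 Å and 2.55 Å in eight of ten reactions and estimates 2.41 Å; calculated: 2.59 Å.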